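`CC(C)(C)[N+:3](O)([O-:4])[CH3:5]`

The bonds to be made and broken, C5-O4 and C5-N3, are read off the reaction `CC(C)(C)[N+:3](O)([O-:4])[CH3:5]>>CC(C)(C)[N:3](O)[O:4][CH3:5]`. The bonds that change in this step: a carbon-oxygen bond forms and a carbon-nitrogen bond breaks; the members of its class, steps that start from one molecule, drawn from a public data set and recomputed here, share this pattern. Membership goes by the changing bonds and by which of them share an atom, not by what else the molecule bears; the largest member has 10 non-hydrogen atoms. The reactant is a single neutral molecule whose charges are separated within one unit: N3 carries a formal positive charge and O4, bonded to N3 alone, carries a formal negative charge. N3 has four substituents: a tert-butyl group, a hydroxyl group, the methyl carbon C5 and O4. C5 bears three hydrogens, and N3 is its one neighbour among the heavier atoms. C5 and O4 are both attached to N3, which places them one atom apart in the drawing. The methyl group is the unit that changes its partner, passing from N3 to O4 in a single step that starts from one molecule and ends in one molecule. At the saddle point, the three reacting atoms C5, N3 and O4 make up a ring. The product owes its new feature to the C5-O4 bond: O4 is now the neutral oxygen of a methoxy group, and N3, also neutral, bears three substituents, namely the tert-butyl group, the hydroxyl group and that methoxy oxygen. On geometries from B3LYP-D3(BJ)/def2-SVP throughout: electronic energies in the gas phase, with barriers from the minimum at the reactant end of the path. -1.9 kcal/mol: by so much this step's barrier moves from M06-2X/def2-TZVP, 67.9 kcal/mol, to ωB97M-V/def2-TZVP, 66.0 kcal/mol. The 145 steps of its class computed alike show -2.1 kcal/mol in the median for that change, eight of ten between -3.2 kcal/mol and +0.1 kcal/mol: this step lies inside that span. The class moves by -2.1 kcal/mol in the median, by less than its allowance; on a single step the median may help or not; for a next step computed alike expect the barrier at ωB97M-V/def2-TZVP within 2.2 kcal/mol of its barrier at M06-2X/def2-TZVP plus the class's median: it held in eight of ten or more of these steps. This step's own barriers, 67.9 kcal/mol at M06-2X/def2-TZVP and 66.0 kcal/mol at ωB97M-V/def2-TZVP, differ by 1.9 kcal/mol; adding the median gives 65.8 kcal/mol and leaves 0.2 kcal/mol: within the allowance. This step is itself among the 145 steps counted.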